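What do the structures as drawn put on the reacting atoms? The reaction is `CC(=O)/[CH:8]=[N+:4](/C)[O-:2].C[C:3](CC#N)=[CH2:9]>>CC(=O)[C@@H:8]1[N:4](C)[O:2][CH2:9][C@@:3]1(C)CC#N`. C8 carries an acetyl group and one hydrogen, and it is double-bonded to N4, which bears a methyl group and O2. C3 carries a methyl group and a cyanomethyl group, and C9 is a methylene end. As drawn, from left to right, this step is a 1,3-dipolar cycloaddition of a nitrone to an alkene.

What must change can be read from the drawing. C8-C3 forms, O2-C9 forms, and C8-N4 and C3-C9 each drop to a single bond. In the product C8, N4, O2, C9 and C3 make a ring of five atoms. The transition state on this path is exo, with the acetyl carbonyl group s-trans to the reacting C8-N4 double bond.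

What might one expect of the height from these structures alone? The forecaster reasoned that the new C8-C3 bond would make C3 a quaternary centre. The forecaster argued that this centre would push the saddle point somewhat above that of an unsubstituted terminal alkene. The forecaster expected the exchange of two pi bonds for two sigma bonds to release energy, and it thought the quaternary centre would take a share of that back.

What, then, does a barrier refer to? To fix the terms, unless the sentence names something else, read every energy as electronic energy at ωB97M-V/def2-TZVP on geometries from B3LYP-D3(BJ)/def2-SVP in the gas phase and every barrier as measured from the separated molecules. How high is the saddle point? The step has to pass a 16.7 kcal/mol barrier in electronic energy above the separated molecules at ωB97M-V/def2-TZVP//B3LYP-D3(BJ)/def2-SVP in the gas phase. The blind forecast of 16.0 kcal/mol for the barrier in electronic energy above the separated molecules at ωB97M-V/def2-TZVP//B3LYP-D3(BJ)/def2-SVP in the gas phase was 0.7 kcal/mol too low, which counts as a hit.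

But what if the partners first settle into their complex, the minimum at the reactant end of the path? From there the count gives a 27.3 kcal/mol barrier in electronic energy above the complex of the two partners at ωB97M-V/def2-TZVP//B3LYP-D3(BJ)/def2-SVP in the gas phase. How far apart do the two zeros lie on the level of the geometries? Counted from the complex of the two partners the barrier in electronic energy at B3LYP-D3(BJ)/def2-SVP in the gas phase is 13.3 kcal/mol higher than counted from the separated molecules. One caution: in a basis of this size each partner borrows the other's basis functions once the two are close, which lowers the complex and the transition state by a few kcal/mol against the separated molecules (basis-set superposition).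

What happens to the barrier when the structures stay and the level changes? One set of structures, the saddle point and the minima on both sides as optimised at B3LYP-D3(BJ)/def2-SVP, gives a barrier in electronic energy above the separated molecules in the gas phase of 11.5 kcal/mol at B3LYP-D3(BJ)/def2-SVP, 12.3 kcal/mol at M06-2X/6-31G(d), 17.4 kcal/mol at M06-2X/def2-TZVP, 15.4 kcal/mol at PBE0-D3(BJ)/def2-TZVP and 16.7 kcal/mol at ωB97M-V/def2-TZVP. Each of these needs checking against the level of the geometries. First, with B3LYP-D3(BJ)/def2-SVP as the reference, M06-2X/6-31G(d)//B3LYP-D3(BJ)/def2-SVP moves the barrier, counted from the separated molecules, by no more than 0.8 kcal/mol, in electronic energy in the gas phase: the two values count as about the same. Next, with B3LYP-D3(BJ)/def2-SVP as the reference, M06-2X/def2-TZVP//B3LYP-D3(BJ)/def2-SVP gives a barrier, counted from the separated molecules, that is 5.9 kcal/mol higher, in electronic energy in the gas phase. Then, with B3LYP-D3(BJ)/def2-SVP as the reference, PBE0-D3(BJ)/def2-TZVP//B3LYP-D3(BJ)/def2-SVP gives a barrier, counted from the separated molecules, that is 3.9 kcal/mol higher, in electronic energy in the gas phase.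

And what does a continuum around the molecules do to the count? At B3LYP-D3(BJ)/def2-SVP, in electronic energy, a conductor-like polarizable continuum model of acetonitrile in place of the gas phase raises the barrier, counted from the separated molecules, by 4.4 kcal/mol. At B3LYP-D3(BJ)/def2-SVP, in electronic energy, the SMD (solvation model based on density) continuum model of acetonitrile in place of the gas phase raises the barrier, counted from the separated molecules, by 4.3 kcal/mol. At B3LYP-D3(BJ)/def2-SVP, in electronic energy, a conductor-like polarizable continuum model of toluene in place of the gas phase raises the barrier, counted from the separated molecules, by 2.4 kcal/mol. At B3LYP-D3(BJ)/def2-SVP, in electronic energy, the SMD (solvation model based on density) continuum model of toluene in place of the gas phase raises the barrier, counted from the separated molecules, by 3.0 kcal/mol.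

Where does the step lead? Its end point carries a reaction energy that comes to -31.2 kcal/mol in electronic energy between the separate, relaxed molecules of the two sides at ωB97M-V/def2-TZVP//B3LYP-D3(BJ)/def2-SVP in the gas phase. On this figure, the blind forecast of -28.0 kcal/mol for the reaction energy in electronic energy between the separate, relaxed molecules of the two sides at ωB97M-V/def2-TZVP//B3LYP-D3(BJ)/def2-SVP in the gas phase was 3.2 kcal/mol too high. The path itself closes with a reaction energy that comes to -20.6 kcal/mol in electronic energy between the minima at the two ends of the path at ωB97M-V/def2-TZVP//B3LYP-D3(BJ)/def2-SVP in the gas phase. Beside it stands a reaction energy that comes to -12.3 kcal/mol in electronic energy between the minima at the two ends of the path at B3LYP-D3(BJ)/def2-SVP in the gas phase.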